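`C/[N:7]=[CH:9]/[O:4][c:5]1cccc(C#N)c1`

Start with what you can read off the drawing. N7 carries a methyl group and a double bond to C9. C9 bears one hydrogen and O4, and O4 links it to C5, a carbon of a benzene ring with a cyano group meta to C5. Here is the step as drawn: `C/[N:7]=[CH:9]/[O:4][c:5]1cccc(C#N)c1>>C[N:7]([CH:9]=[O:4])[c:5]1cccc(C#N)c1`. As drawn, from left to right, this step is a Chapman rearrangement.

Which bonds change? C5-N7 forms and C5-O4 breaks, so the ring moves from O4 to N7. O4-C9 rises to a double bond, and C9-N7 drops to a single bond.

What would you predict from this alone? The forecaster pictured a transition state with a ring through N7, C9, O4 and C5. It reasoned that this ring would force poor overlap with the nitrogen lone pair. It also reasoned that the leaving oxygen could not depart along the ideal axis. The meta cyano group should help only inductively. The forecaster concluded that the climb would be a hard one. For the energy balance, the forecaster reasoned that the product would gain a full carbonyl with the nitrogen lone pair delocalized into it. The reactant would have only weaker imidate conjugation and a relatively weak aryl ether bond. The step should therefore release a clear amount of energy.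

Before any number, settle the terms. Unless something else is named, barriers are counted from the reactant at its lowest located minimum and given in electronic energy, in the gas phase, at ωB97M-V/def2-TZVP//B3LYP-D3(BJ)/def2-SVP.

So how high is the climb? The calculation gives a barrier of 43.0 kcal/mol at ωB97M-V/def2-TZVP//B3LYP-D3(BJ)/def2-SVP in the gas phase, in electronic energy, above the reactant at its lowest located minimum. The blind forecast of 38.0 kcal/mol for the barrier in electronic energy above the reactant at its lowest located minimum at ωB97M-V/def2-TZVP//B3LYP-D3(BJ)/def2-SVP in the gas phase was 5.0 kcal/mol too low.

Now keep those geometries and change the method. With the saddle point and the minima on both sides kept as optimised at B3LYP-D3(BJ)/def2-SVP, the barrier in electronic energy above the reactant at its lowest located minimum in the gas phase comes to 44.0 kcal/mol at B3LYP-D3(BJ)/def2-SVP, 45.6 kcal/mol at M06-2X/6-311+G(d,p), 47.3 kcal/mol at M06-2X/6-31G(d), 42.6 kcal/mol at PBE0-D3(BJ)/def2-SVP and 43.0 kcal/mol at ωB97M-V/def2-TZVP. Which way does each method move the number? Take the geometry's own method as your reference. Set against B3LYP-D3(BJ)/def2-SVP, PBE0-D3(BJ)/def2-SVP//B3LYP-D3(BJ)/def2-SVP lowers the barrier, counted from the reactant at its lowest located minimum, by 1.4 kcal/mol; both barriers are in electronic energy in the gas phase. Your second comparison is this: set against B3LYP-D3(BJ)/def2-SVP, M06-2X/6-311+G(d,p)//B3LYP-D3(BJ)/def2-SVP raises the barrier, counted from the reactant at its lowest located minimum, by 1.6 kcal/mol; both barriers are in electronic energy in the gas phase. A third completes the set: set against B3LYP-D3(BJ)/def2-SVP, M06-2X/6-31G(d)//B3LYP-D3(BJ)/def2-SVP raises the barrier, counted from the reactant at its lowest located minimum, by 3.3 kcal/mol; both barriers are in electronic energy in the gas phase.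

What happens if you surround the molecule with a continuum? Begin with one solvent and two models. The barrier, counted from the reactant at its lowest located minimum, falls by 2.0 kcal/mol on the way from the gas phase into a conductor-like polarizable continuum model of toluene, at B3LYP-D3(BJ)/def2-SVP, in electronic energy. With the second model, the barrier, counted from the reactant at its lowest located minimum, falls by 2.3 kcal/mol on the way from the gas phase into the SMD (solvation model based on density) continuum model of toluene, at B3LYP-D3(BJ)/def2-SVP, in electronic energy. Then change the solvent. The barrier, counted from the reactant at its lowest located minimum, falls by 3.7 kcal/mol on the way from the gas phase into a conductor-like polarizable continuum model of acetonitrile, at B3LYP-D3(BJ)/def2-SVP, in electronic energy. Its companion model completes the comparison: the barrier, counted from the reactant at its lowest located minimum, falls by 4.1 kcal/mol on the way from the gas phase into the SMD (solvation model based on density) continuum model of acetonitrile, at B3LYP-D3(BJ)/def2-SVP, in electronic energy.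

Where does the step lead? The path has a reaction energy of -20.5 kcal/mol at B3LYP-D3(BJ)/def2-SVP in the gas phase, in electronic energy, between the minima at the two ends of the path. It also has a reaction energy of -18.9 kcal/mol at ωB97M-V/def2-TZVP//B3LYP-D3(BJ)/def2-SVP in the gas phase, in electronic energy, between the minima at the two ends of the path. The step has a reaction energy of -19.9 kcal/mol at ωB97M-V/def2-TZVP//B3LYP-D3(BJ)/def2-SVP in the gas phase, in electronic energy, between the reactant and the product, each at its lowest located minimum. The blind forecast of -21.0 kcal/mol for the reaction energy in electronic energy between the reactant and the product, each at its lowest located minimum at ωB97M-V/def2-TZVP//B3LYP-D3(BJ)/def2-SVP in the gas phase was 1.1 kcal/mol too low, which counts as a hit.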